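Two bonds have to break and none has to form in `FC(F)(F)[C:3]1=[C:5](c2ccccc2)[O:6][C:10](=[O:2])[C:9]1=[O:1]>>[O+:2]#[C-:10].FC(F)(F)[C:3]([C:5](c1ccccc1)=[O:6])=[C:9]=[O:1]`: O6-C10 and C10-C9. What does the drawing tell us about the atoms around them? The reactant has a five-membered ring. C10 carries O2 and is bonded to O6 and C9, C9 carries O1, C3 carries the trifluoromethyl group, and C5 carries the phenyl group. Losing both bonds frees C10 with O2 as carbon monoxide, and C10-O2 rises to a triple bond. In the open chain that remains, O6-C5 rises to a double bond, C3-C5 drops to a single bond, and C9-C3 rises to a double bond. The step drawn here, read from left to right, is a loss of carbon monoxide from a furan-2,3-dione to an alpha-oxoketene.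

The drawing puts no price on any of this. What has to be known is the height of the saddle point and the energy gap between the two sides, and each of those numbers belongs to a level. The saddle point and the minima on both sides were optimised at B3LYP-D3(BJ)/def2-SVP in gas phase, and every other level here is a single point on those structures. Barriers are counted from the reactant at its lowest located minimum; unless something else is named they are given in electronic energy, in the gas phase, at B3LYP-D3(BJ)/def2-SVP.

How high is the saddle point at the level of the optimisation? The calculation gives a barrier in electronic energy above the reactant at its lowest located minimum at B3LYP-D3(BJ)/def2-SVP in the gas phase that comes to 32.1 kcal/mol. What lies between the two sides? Here we have a reaction energy in electronic energy between the separate, relaxed molecules of the two sides at B3LYP-D3(BJ)/def2-SVP in the gas phase that comes to 23.3 kcal/mol.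

Is that the only value a careful reader can quote? Start with B3LYP/def2-SVP. On these structures the computed result is a barrier in electronic energy above the reactant at its lowest located minimum at B3LYP/def2-SVP//B3LYP-D3(BJ)/def2-SVP in the gas phase that comes to 32.8 kcal/mol. For the two sides there is a reaction energy in electronic energy between the separate, relaxed molecules of the two sides at B3LYP/def2-SVP//B3LYP-D3(BJ)/def2-SVP in the gas phase that comes to 20.3 kcal/mol. What is the shift? Set against B3LYP-D3(BJ)/def2-SVP, B3LYP/def2-SVP//B3LYP-D3(BJ)/def2-SVP moves the barrier, counted from the reactant at its lowest located minimum, by 0.7 kcal/mol, which counts as about the same, both in electronic energy in the gas phase.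

Now change the basis set and go to B3LYP-D3(BJ)/def2-TZVP. The saddle point now stands at a barrier in electronic energy above the reactant at its lowest located minimum at B3LYP-D3(BJ)/def2-TZVP//B3LYP-D3(BJ)/def2-SVP in the gas phase that comes to 28.3 kcal/mol. The two sides are separated by a reaction energy in electronic energy between the separate, relaxed molecules of the two sides at B3LYP-D3(BJ)/def2-TZVP//B3LYP-D3(BJ)/def2-SVP in the gas phase that comes to 15.4 kcal/mol. Set against B3LYP-D3(BJ)/def2-SVP, B3LYP-D3(BJ)/def2-TZVP//B3LYP-D3(BJ)/def2-SVP lowers the barrier, counted from the reactant at its lowest located minimum, by 3.8 kcal/mol, both in electronic energy in the gas phase.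

A different functional comes next, with two basis sets, and the same three questions apply: what barrier, what reaction energy, what shift? The single point at M06-2X/6-311+G(d,p) yields a barrier in electronic energy above the reactant at its lowest located minimum at M06-2X/6-311+G(d,p)//B3LYP-D3(BJ)/def2-SVP in the gas phase that comes to 29.6 kcal/mol. Beside it stands a reaction energy in electronic energy between the separate, relaxed molecules of the two sides at M06-2X/6-311+G(d,p)//B3LYP-D3(BJ)/def2-SVP in the gas phase that comes to 13.8 kcal/mol. Set against B3LYP-D3(BJ)/def2-SVP, M06-2X/6-311+G(d,p)//B3LYP-D3(BJ)/def2-SVP lowers the barrier, counted from the reactant at its lowest located minimum, by 2.5 kcal/mol, both in electronic energy in the gas phase.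

The second basis set, at M06-2X/def2-TZVP, brings a barrier in electronic energy above the reactant at its lowest located minimum at M06-2X/def2-TZVP//B3LYP-D3(BJ)/def2-SVP in the gas phase that comes to 31.0 kcal/mol. For the two sides it brings a reaction energy in electronic energy between the separate, relaxed molecules of the two sides at M06-2X/def2-TZVP//B3LYP-D3(BJ)/def2-SVP in the gas phase that comes to 14.7 kcal/mol. Set against B3LYP-D3(BJ)/def2-SVP, M06-2X/def2-TZVP//B3LYP-D3(BJ)/def2-SVP lowers the barrier, counted from the reactant at its lowest located minimum, by 1.1 kcal/mol, both in electronic energy in the gas phase.

One level remains to be asked, PBE0-D3(BJ)/def2-SVP. Its single point delivers a barrier in electronic energy above the reactant at its lowest located minimum at PBE0-D3(BJ)/def2-SVP//B3LYP-D3(BJ)/def2-SVP in the gas phase that comes to 38.9 kcal/mol. The two sides stand apart by a reaction energy in electronic energy between the separate, relaxed molecules of the two sides at PBE0-D3(BJ)/def2-SVP//B3LYP-D3(BJ)/def2-SVP in the gas phase that comes to 31.0 kcal/mol. Set against B3LYP-D3(BJ)/def2-SVP, PBE0-D3(BJ)/def2-SVP//B3LYP-D3(BJ)/def2-SVP raises the barrier, counted from the reactant at its lowest located minimum, by 6.8 kcal/mol, both in electronic energy in the gas phase.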